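I read the drawing before anything else: `CC[C:6]#[N+:1][O-:4].C[C:8](C1CC1)=[CH2:3]>>CC[C:6]1=[N:1][O:4][CH2:3][C@:8]1(C)C1CC1`. C6 carries an ethyl group and a triple bond to N1. N1 bears the positive charge, and O4, bonded to N1, bears the negative one. On the other side stands a carbon-carbon double bond between C8 and C3. C3 is a bare methylene end. C8 carries a methyl group and a cyclopropyl group, which is a three-membered ring.

Now I match the ends. C6-C8 forms. O4-C3 forms. C8-C3 drops to a single bond. In the product, C8 has four carbon neighbours: C6, C3, the methyl carbon and a cyclopropyl carbon. C6 keeps its ethyl group and stands double-bonded to N1. The product carries no formal charges.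

As drawn, from left to right, this step is a 1,3-dipolar cycloaddition of a nitrile oxide to an alkene.

At the saddle point, the reacting atoms C6, N1, O4, C3 and C8 form a ring of five atoms. That saddle point and the minima on both sides were optimised at B3LYP-D3(BJ)/def2-SVP, in gas phase. Every other level here is a single point on those structures.

So I have my questions. What barrier comes out at the level of the optimisation? What does each other level give for this saddle point? What reaction energy belongs to each level? How far does each barrier stand from the starting number?

I fix the convention before I write down any energy. Unless something else is named, barriers are counted from the separated molecules and given in electronic energy, in the gas phase, at B3LYP-D3(BJ)/def2-SVP.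

I start where the structures were optimised, and the calculation gives a 12.7 kcal/mol barrier above the separated molecules, in electronic energy at B3LYP-D3(BJ)/def2-SVP in the gas phase. Now I go through the other levels one at a time. The next entry is a 19.6 kcal/mol barrier above the separated molecules, in electronic energy at B3LYP/6-31G(d)//B3LYP-D3(BJ)/def2-SVP in the gas phase. Beside it I set an 11.2 kcal/mol barrier above the separated molecules, in electronic energy at B3LYP-D3(BJ)/6-31G(d)//B3LYP-D3(BJ)/def2-SVP in the gas phase. I turn to another name and find a 15.4 kcal/mol barrier above the separated molecules, in electronic energy at PBE0-D3(BJ)/def2-TZVP//B3LYP-D3(BJ)/def2-SVP in the gas phase. The round of barriers closes with a 19.3 kcal/mol barrier above the separated molecules, in electronic energy at ωB97X-D/def2-TZVP//B3LYP-D3(BJ)/def2-SVP in the gas phase.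

Now the step as a whole, from one side of the drawing to the other. I begin again at the starting point and note a -40.3 kcal/mol reaction energy between the separate, relaxed molecules of the two sides, in electronic energy at B3LYP-D3(BJ)/def2-SVP in the gas phase. Next I write down a -34.8 kcal/mol reaction energy between the separate, relaxed molecules of the two sides, in electronic energy at B3LYP/6-31G(d)//B3LYP-D3(BJ)/def2-SVP in the gas phase. Then comes a -43.2 kcal/mol reaction energy between the separate, relaxed molecules of the two sides, in electronic energy at B3LYP-D3(BJ)/6-31G(d)//B3LYP-D3(BJ)/def2-SVP in the gas phase. After that I have a -43.2 kcal/mol reaction energy between the separate, relaxed molecules of the two sides, in electronic energy at PBE0-D3(BJ)/def2-TZVP//B3LYP-D3(BJ)/def2-SVP in the gas phase. The round ends with a -42.1 kcal/mol reaction energy between the separate, relaxed molecules of the two sides, in electronic energy at ωB97X-D/def2-TZVP//B3LYP-D3(BJ)/def2-SVP in the gas phase.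

One question remains open: the distance of each barrier from the starting number. I keep the same order and take the levels one by one. Set against B3LYP-D3(BJ)/def2-SVP, B3LYP/6-31G(d)//B3LYP-D3(BJ)/def2-SVP raises the barrier, counted from the separated molecules, by 6.9 kcal/mol; both barriers are in electronic energy in the gas phase. I go on to the next: set against B3LYP-D3(BJ)/def2-SVP, B3LYP-D3(BJ)/6-31G(d)//B3LYP-D3(BJ)/def2-SVP lowers the barrier, counted from the separated molecules, by 1.5 kcal/mol; both barriers are in electronic energy in the gas phase. The third entry is plain too: set against B3LYP-D3(BJ)/def2-SVP, PBE0-D3(BJ)/def2-TZVP//B3LYP-D3(BJ)/def2-SVP raises the barrier, counted from the separated molecules, by 2.7 kcal/mol; both barriers are in electronic energy in the gas phase. And for the final one, set against B3LYP-D3(BJ)/def2-SVP, ωB97X-D/def2-TZVP//B3LYP-D3(BJ)/def2-SVP raises the barrier, counted from the separated molecules, by 6.6 kcal/mol; both barriers are in electronic energy in the gas phase.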